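For the step `C[C:5]([CH:2]=[CH2:3])=[CH2:9].C/[N:1]=[CH:4]/C1OCCO1>>C[C:5]1=[CH:2][CH2:3][C@H:4](C2OCCO2)[N:1](C)[CH2:9]1`, how high is the barrier and how large is the reaction energy at each of three levels of theory, all taken on the same optimised structures?

Start with the groups around the reacting atoms. In `[CH2:3]=[CH:2][C:5](=[CH2:9])C` the two methylene ends are C3 and C9; a methyl group sits on C5, the inner carbon next to C9, and C2, next to C3, bears one hydrogen. In `C/[N:1]=[CH:4]/C1OCCO1` a methyl group sits on N1, and C4 bears one hydrogen and a five-membered ring with two oxygens, attached through the ring carbon between those oxygens. Two bonds form, C3-C4 and C9-N1. C2-C5 rises to a double bond. C3-C2 and C5-C9 each drop to a single bond, and C4-N1 drops to a single bond as well. The product has a six-membered ring of N1, C9, C5, C2, C3 and C4.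

The step drawn here, read from left to right, is a hetero-Diels-Alder reaction of a diene with a heterodienophile.

At the saddle point the reacting atoms form a ring of six atoms, and the shape is endo. That saddle point and the minima on both sides were optimised at B3LYP-D3(BJ)/def2-SVP in the gas phase; each further level is a single point on those structures.

How high is the barrier at the level of the geometry? How far from that value, and in which direction, does each single point lie? What reaction energy does each level give?

Energies are given in electronic energy at B3LYP-D3(BJ)/def2-SVP in the gas phase and a barrier is counted from the separated molecules, unless something else is named. The optimisation level gives an 18.1 kcal/mol barrier at B3LYP-D3(BJ)/def2-SVP in the gas phase, in electronic energy, above the separated molecules. For the passage from the two molecules to the ring, the calculation has a -36.8 kcal/mol reaction energy at B3LYP-D3(BJ)/def2-SVP in the gas phase, in electronic energy, between the separate, relaxed molecules of the two sides.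

Now the first single point, M06-2X/6-311+G(d,p). On the same structures it yields a 23.0 kcal/mol barrier at M06-2X/6-311+G(d,p)//B3LYP-D3(BJ)/def2-SVP in the gas phase, in electronic energy, above the separated molecules. From B3LYP-D3(BJ)/def2-SVP to M06-2X/6-311+G(d,p)//B3LYP-D3(BJ)/def2-SVP the barrier, counted from the separated molecules, rises by 4.9 kcal/mol; both barriers are in electronic energy in the gas phase. For the two sides of the step, this single point yields a -36.2 kcal/mol reaction energy at M06-2X/6-311+G(d,p)//B3LYP-D3(BJ)/def2-SVP in the gas phase, in electronic energy, between the separate, relaxed molecules of the two sides.

The second single point is ωB97X-D/def2-SVP. Here the saddle point comes out with a 21.7 kcal/mol barrier at ωB97X-D/def2-SVP//B3LYP-D3(BJ)/def2-SVP in the gas phase, in electronic energy, above the separated molecules. From B3LYP-D3(BJ)/def2-SVP to ωB97X-D/def2-SVP//B3LYP-D3(BJ)/def2-SVP the barrier, counted from the separated molecules, rises by 3.6 kcal/mol; both barriers are in electronic energy in the gas phase. The two sides of the step are separated by a -44.2 kcal/mol reaction energy at ωB97X-D/def2-SVP//B3LYP-D3(BJ)/def2-SVP in the gas phase, in electronic energy, between the separate, relaxed molecules of the two sides.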